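Take the reaction as drawn and look at what sits on each reacting atom: `C=CC[N+:8](=[CH2:9])[O-:4].C[C:1](C=O)=[CH2:7]>>C=CC[N:8]1[CH2:9][C@:1](C)(C=O)[CH2:7][O:4]1`.

What is on the nitrogen? N8 carries an allyl group, a formal plus charge, a double bond to the methylene carbon C9 and a single bond to O4, and O4 carries a formal minus charge. So C9, N8 and O4 stand in a row of three atoms, and C9 has nothing on it but hydrogens.

Now the other reactant. C1 is an alkene carbon with two groups on it, a methyl group and a formyl group, and its double bond runs to C7, a bare methylene end. The formyl group and the double bond of the allyl group both stand unchanged in the product.

Which atoms meet? Read the product and you see C9 joined to C1 and O4 joined to C7. Two bonds form in this step, C9-C1 and O4-C7. The carbon end of the row goes to the carbon that bears the methyl and formyl groups, and the oxygen end goes to the methylene end. Both drawn double bonds among the reacting atoms end up single.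

What do you get in the product? N8, C9, C1, C7 and O4 make up a ring of five atoms, with N8 and O4 still bonded to each other inside it. C1 now carries four different groups, the methyl group, the formyl group, C9 and C7, so it is a stereocentre, drawn with one definite configuration. The product as drawn bears no formal charges on N8 or O4.

What shape does the saddle point take? In the optimised structure the reacting atoms form a ring of five atoms; the approach is exo, and the formyl group is turned s-trans to the C1-C7 double bond.

How high is the barrier to this step? Energies are electronic, at B3LYP-D3(BJ)/def2-SVP; the barrier is counted from the complex of the two partners; each number in a solvent rests on single points at the gas-phase geometries and is set against the gas phase; 0.5 kcal/mol or less counts as about the same. In the calculation the step has a barrier of 13.1 kcal/mol in the gas phase. Acetonitrile raises the barrier by 0.5 kcal/mol in the conductor-like model and raises it by 0.1 kcal/mol in SMD: both count as about the same as in the gas phase. Toluene raises the barrier by 0.3 kcal/mol in the conductor-like model and raises it by 0.2 kcal/mol in SMD: both count as about the same as in the gas phase. Between the two solvents in the conductor-like model the barrier differs by 0.2 kcal/mol, which counts as about the same. By charge is meant the IAO charge. The labelled atoms are N8, O4 and C9 in the reactant with the allyl group and the alkene carbons C1 and C7 in the reactant with the formyl group; at them C9-C1 and O4-C7 form, C9-N8 drops to a single bond and C1-C7 drops to a single bond. Signs aside, the labelled atoms bear 0.33 e less charge at the transition state than at the reactant end of the path. Of every 100 steps computed alike whose labelled atoms bear over 0.10 e less charge, signs aside, at the transition state, acetonitrile in the conductor-like model lowers the barrier in 31, leaves it about the same in 35 and raises it in 34: this step is one of the 35 with about the same barrier; in SMD acetonitrile leaves this step's barrier about the same.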